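Notes to self on a ring contraction, forecast against calculation. The forecaster saw the two drawn structures, the list of bonds that change, the method and the medium, and the questions asked. It saw no energy, no distance and no bond order. The step is `C=[C:5]1[C:9](N)=[C:3](O)C[C:6]1=C>>C=[C:5]=[C:9](N)[C:3]1(O)C[C:6]1=C`.

What the drawings give for free. The reactant `C=[C:6]1C[C:3](O)=[C:9](N)[C:5]1=C` is a five-membered carbon ring. C5 and C6 are neighbours in it, and each carries an exocyclic methylene group. C9 bears the amino group and C3 the hydroxy group, and these two ring atoms are joined by a double bond. In the product `C=[C:5]=[C:9](N)[C:3]1(O)C[C:6]1=C` the ring has three members, C3 and C6 among them, and C5 sits in the middle of an allene chain outside the ring. Two bonds must change hands: C3-C6 forms and C5-C6 breaks. C9-C5 rises to a double bond and C3-C9 drops to a single bond. The four labelled atoms C3, C9, C5 and C6 make up the four-membered ring of reacting atoms at the saddle point.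

Now the forecast. The forecaster pictured the step as a carbon shift in which C6 wanders from C5 to C3. It reasoned that such a shift would pass through a saddle point of diradical character. The forecaster argued, mistakenly, that the C6 end would be an allylic radical supported by its methylene group, when in fact a radical at C6 would be vinylic, with no such support. It thought that the other end would be spread over C5, C9 and C3 and supported by the amino and hydroxy groups, though it was probably mistaken about the amino group, which sits on the middle carbon of that allyl unit, where there is little spin. The forecaster concluded that this supposed support from both ends should pull the barrier down from what a plain hydrocarbon would ask. On the energy balance, the forecaster judged that the step should be uphill, since a conjugated five-membered ring would be traded for a methylenecyclopropane and an allene. The forecaster inferred that the saddle point should then be late. It expected C3-C6 to be on its way to a bond yet still stretched, and it expected C5-C6 to be pulled apart further still.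

Geometry comes up next. At the reactant end the calculation gives a C5-C6 distance of 1.49 Å at the reactant end of the path, the bond that has to go. At the saddle point the calculation gives a C5-C6 distance of 2.04 Å at the transition state. On this distance: the forecast of 2.40 Å for C5-C6 came out 0.36 Å too long. For the new bond the calculation gives a C3-C6 distance of 1.68 Å, to be set beside a C3-C6 distance of 1.47 Å at the product end of the path. On this distance: the blind forecast of 2.10 Å for C3-C6 at the transition state came out 0.42 Å too long. The saddle point itself carries a single imaginary frequency of 617i cm-1, and of the stretching of the two forming and breaking bonds in the imaginary mode, C5-C6 makes up 78%.

Next question: how far have the bonds come? A convention is needed for that: by bond order is meant the Wiberg bond order in the IAO basis, by charge the IAO charge. The calculation gives C3-C6 with a bond order of 0.65 at the transition state and C5-C6 with a bond order of 0.42. The two bonds that only change their order show up as C9-C5 with a bond order of 1.46 and C3-C9 with a bond order of 1.11. Averaged over the pair that forms and breaks, the two forming and breaking bonds have made 63% of their change in bond order on average. As for the course of the path, along the path the bonds change in one stage. On the position of the saddle point: the blind forecast that the transition state would be late holds: this is a late transition state.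

Energies close these notes, and they need their own convention: unless something else is named, an energy here is an electronic energy at B3LYP-D3(BJ)/def2-SVP in the gas phase, and a barrier is counted from the minimum at the reactant end of the path. From one end of the path to the other the calculation gives a 62.8 kcal/mol reaction energy in electronic energy between the minima at the two ends of the path at B3LYP-D3(BJ)/def2-SVP in the gas phase. Two further methods were tried on the same geometries. One gives a barrier in electronic energy above the minimum at the reactant end of the path at M06-2X/def2-TZVP//B3LYP-D3(BJ)/def2-SVP in the gas phase that comes to 95.0 kcal/mol. The other gives a barrier in electronic energy above the minimum at the reactant end of the path at ωB97M-V/def2-TZVP//B3LYP-D3(BJ)/def2-SVP in the gas phase that comes to 96.9 kcal/mol. At the method of the geometry itself the calculation gives a barrier in electronic energy above the minimum at the reactant end of the path at B3LYP-D3(BJ)/def2-SVP in the gas phase that comes to 95.0 kcal/mol. On the height of the climb: the blind forecast of 44.0 kcal/mol for the barrier in electronic energy above the minimum at the reactant end of the path at B3LYP-D3(BJ)/def2-SVP in the gas phase came out 51.0 kcal/mol too low.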